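I start with what is drawn. The diene is `Cl/[CH:1]=[CH:9]/[CH:5]=[CH2:7]`. Chlorine sits on C1, at one end of the four-carbon chain. C7 at the other end is a plain methylene carbon. The alkene is `COC(=O)[CH:6]=[CH2:8]`. The methyl ester group sits on C6, and C8 is its unsubstituted methylene end.

Now the product, `COC(=O)[C@@H:6]1[C@@H:1](Cl)[CH:9]=[CH:5][CH2:7][CH2:8]1`. I trace the ring. C7-C8 forms. C1-C6 forms. So the carbon with chlorine ends up next to the carbon with the ester group, and the two methylene ends join each other. Inside the diene, C7-C5 drops to a single bond. C9-C1 drops to a single bond. C5-C9 rises to a double bond. In the alkene, C8-C6 drops to a single bond. The product is a cyclohexene.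

At the saddle point the reacting atoms form a ring of six atoms. The diene is s-cis there and the approach is exo. The saddle point and the minima on both sides were optimised at B3LYP-D3(BJ)/def2-SVP. Every other level is a single point on those geometries.

I need a convention before any energy. In what follows, energies are given in electronic energy at B3LYP-D3(BJ)/def2-SVP in the gas phase, unless something else is named, and a barrier is counted from the separated molecules.

What is open? How far does the barrier of this one saddle point differ once another level is put on the same geometries? Which way does each shift go?

I take the shifts in turn. According to the calculation, going from B3LYP-D3(BJ)/def2-SVP to PBE0-D3(BJ)/def2-TZVP//B3LYP-D3(BJ)/def2-SVP, in electronic energy in the gas phase, raises the barrier, counted from the separated molecules, by 1.4 kcal/mol. For the third level, going from B3LYP-D3(BJ)/def2-SVP to ωB97X-D/def2-TZVP//B3LYP-D3(BJ)/def2-SVP, in electronic energy in the gas phase, raises the barrier, counted from the separated molecules, by 8.5 kcal/mol.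

Now the barriers themselves, in the same order of levels. Computed for this step, the barrier in electronic energy above the separated molecules in the gas phase, always with the saddle point and the minima on both sides as optimised at B3LYP-D3(BJ)/def2-SVP, comes to 9.4 kcal/mol at B3LYP-D3(BJ)/def2-SVP, 10.8 kcal/mol at PBE0-D3(BJ)/def2-TZVP and 17.9 kcal/mol at ωB97X-D/def2-TZVP.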